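On the four-membered ring of the reactant, a phenoxy group and a chlorine atom stand on neighbouring carbons, and the ketone carbonyl lies next to the carbon that bears the phenoxy group: `O=[C:2]1[CH:6]=[C:8](Cl)[C@@H:9]1Oc1ccccc1>>O=[C:2]=[CH:6]/[C:8](Cl)=[CH:9]/Oc1ccccc1`. The step drawn here, read from left to right, is an electrocyclic ring opening of a cyclobutenone to a vinylketene.

The ring of the reactant consists of C2, C6, C8 and C9. C2 is the carbonyl carbon: it bears a doubly bonded oxygen atom and has single bonds to C6 and C9. C6 bears one hydrogen atom and is joined to C8 by the ring's carbon-carbon double bond. C8 bears the chlorine atom and has a single bond to C9. C9 is the saturated ring carbon: it bears one hydrogen atom and the oxygen atom of the phenoxy group, and it is the one stereocentre drawn in the reactant. The phenyl ring is attached through that oxygen atom, and none of its bonds changes in this step.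

One bond breaks, C2-C9, which joins the carbonyl carbon to the carbon bearing the phenoxy group. No new bond appears between atoms that were separate, and the ring opens to a chain of four carbons running from C2 through C6 and C8 to C9. Along that chain, C2-C6 rises to a double bond, C8-C9 rises to a double bond, and C6-C8 drops to a single bond. C2 now carries two double bonds, one to oxygen and one to C6, as the ketene unit. C9 now bears its hydrogen atom and the phenoxy group on an alkene drawn with defined geometry, and the stereocentre is gone.

Gas phase, electronic energies, barriers from the reactant at its lowest located minimum; the geometries come from B3LYP-D3(BJ)/def2-SVP. This step's barrier is 23.5 kcal/mol at M06-2X/def2-TZVP and 24.3 kcal/mol at ωB97M-V/def2-TZVP: it moves by +0.8 kcal/mol. Among the 578 steps of its class computed alike the median move is +0.8 kcal/mol; between +0.4 kcal/mol and +1.2 kcal/mol lie eight of ten: this step lies inside that span. For a next step of this class computed alike: add the class's median to the barrier at M06-2X/def2-TZVP and allow for 0.4 kcal/mol: so near the sum came to the barrier at ωB97M-V/def2-TZVP in eight of ten or more of these steps. On this step itself 23.5 kcal/mol with the median added gives 24.3 kcal/mol, 0.0 kcal/mol from the 24.3 kcal/mol at ωB97M-V/def2-TZVP: within that allowance.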